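The bonds at issue in `CC(=O)OC[C@:6]1(C(F)(F)F)[CH2:5][C:8](=O)[O:3]1>>CC(=O)OC[C:6](C(F)(F)F)=[O:3].O=[C:8]=[CH2:5]` are two that break, C5-C6 and O3-C8, and two that gain order: C5-C8 rises to a double bond, and C6-O3 rises to a double bond. The reactant `CC(=O)OC[C@:6]1(C(F)(F)F)[CH2:5][C:8](=O)[O:3]1` is drawn as a four-membered ring of C6, C5, C8 and O3. C6 carries the trifluoromethyl group and the acetoxymethyl group, and C8 carries the exocyclic carbonyl oxygen. Cleaving the ring at both breaking bonds leaves C6 and O3 as the carbonyl unit of `CC(=O)OCC(=O)C(F)(F)F`, and C5 and C8 as the two carbons of `C=C=O`. The step drawn here, read from left to right, is a [2+2] cycloreversion of a beta-lactone to a ketene and a carbonyl compound.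

The saddle point and the minima on both sides were optimised at B3LYP-D3(BJ)/def2-SVP, and every other level in this discussion is a single point on those geometries. How high is the barrier at each level, and how far does the number differ from one level to another? What energy separates the two sides at each of them? What follows is electronic energy at B3LYP-D3(BJ)/def2-SVP in the gas phase wherever nothing else is named, with each barrier counted from the reactant at its lowest located minimum.

Three further functionals enter, and two of them appear with two basis sets each. The shifts come first. For the opening single point, set against B3LYP-D3(BJ)/def2-SVP, M06-2X/6-31G(d)//B3LYP-D3(BJ)/def2-SVP raises the barrier, counted from the reactant at its lowest located minimum, by 4.1 kcal/mol, both in electronic energy in the gas phase. For the same functional with its second basis set, set against B3LYP-D3(BJ)/def2-SVP, M06-2X/def2-TZVP//B3LYP-D3(BJ)/def2-SVP moves the barrier, counted from the reactant at its lowest located minimum, by 0.6 kcal/mol, which counts as about the same, both in electronic energy in the gas phase. The next functional appears once, and set against B3LYP-D3(BJ)/def2-SVP, PBE0-D3(BJ)/def2-SVP//B3LYP-D3(BJ)/def2-SVP raises the barrier, counted from the reactant at its lowest located minimum, by 5.0 kcal/mol, both in electronic energy in the gas phase. The third functional closes the series with two basis sets. For the one that differs from that of the geometry's own level, set against B3LYP-D3(BJ)/def2-SVP, ωB97X-D/6-311+G(d,p)//B3LYP-D3(BJ)/def2-SVP moves the barrier, counted from the reactant at its lowest located minimum, by 0.6 kcal/mol, which counts as about the same, both in electronic energy in the gas phase. For the basis set of the geometry's own level, set against B3LYP-D3(BJ)/def2-SVP, ωB97X-D/def2-SVP//B3LYP-D3(BJ)/def2-SVP raises the barrier, counted from the reactant at its lowest located minimum, by 6.1 kcal/mol, both in electronic energy in the gas phase.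

The barriers themselves come next, in the same order of levels, headed by the geometry's own. On the geometries optimised at B3LYP-D3(BJ)/def2-SVP, the saddle point's and those of the minima on both sides, the barrier in electronic energy above the reactant at its lowest located minimum in the gas phase comes to 54.5 kcal/mol at B3LYP-D3(BJ)/def2-SVP, 58.6 kcal/mol at M06-2X/6-31G(d), 54.0 kcal/mol at M06-2X/def2-TZVP, 59.6 kcal/mol at PBE0-D3(BJ)/def2-SVP, 55.1 kcal/mol at ωB97X-D/6-311+G(d,p) and 60.6 kcal/mol at ωB97X-D/def2-SVP.

Now the two sides of the step, `CC(=O)OC[C@]1(C(F)(F)F)CC(=O)O1` against `CC(=O)OCC(=O)C(F)(F)F` with `C=C=O`. The calculation gives a 36.4 kcal/mol reaction energy in electronic energy between the separate, relaxed molecules of the two sides at B3LYP-D3(BJ)/def2-SVP in the gas phase. The two single points of the first functional come to a 41.9 kcal/mol reaction energy in electronic energy between the separate, relaxed molecules of the two sides at M06-2X/6-31G(d)//B3LYP-D3(BJ)/def2-SVP in the gas phase and a 34.9 kcal/mol reaction energy in electronic energy between the separate, relaxed molecules of the two sides at M06-2X/def2-TZVP//B3LYP-D3(BJ)/def2-SVP in the gas phase. The next single point carries a 44.6 kcal/mol reaction energy in electronic energy between the separate, relaxed molecules of the two sides at PBE0-D3(BJ)/def2-SVP//B3LYP-D3(BJ)/def2-SVP in the gas phase. The series ends with a 35.7 kcal/mol reaction energy in electronic energy between the separate, relaxed molecules of the two sides at ωB97X-D/6-311+G(d,p)//B3LYP-D3(BJ)/def2-SVP in the gas phase and a 41.7 kcal/mol reaction energy in electronic energy between the separate, relaxed molecules of the two sides at ωB97X-D/def2-SVP//B3LYP-D3(BJ)/def2-SVP in the gas phase.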